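Take the step `[BH3-:9][NH3+:7].C/[N:3]=[CH:5]/C1CC1>>[BH2:9][NH2:7].C[NH:3][CH2:5]C1CC1` and begin with the groups at its reacting atoms. As drawn, from left to right, this step is a transfer of two hydrogens from an amine borane to an imine. What sits on N3 in the imine `C/[N:3]=[CH:5]/C1CC1`? A methyl group, and C5, at the other end of the double bond, carries one hydrogen and a carbon ring. The ring in the imine has three carbon atoms. And the other partner, `[BH3-:9][NH3+:7]`? B9 and N7 are joined to each other, each with three hydrogens, B9 with a formal negative charge and N7 with a formal positive one. Which bonds are new on the product side? H7-N3 and H9-C5. Which are gone? H7-N7 and B9-H9. C5-N3 drops to a single bond. What do you find on the product side? The amine `C[NH:3][CH2:5]C1CC1`, where C5 bears two hydrogens and the ring, and `[BH2:9][NH2:7]`, where B9 and N7 bear two hydrogens each and neither atom carries a formal charge.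

Each reaction energy is taken between the separate, relaxed molecules of the two sides; the two levels differ in how the energy is computed, not in the structures: the geometries are those of B3LYP-D3(BJ)/def2-SVP; the comparison is of electronic energies in the gas phase. For this step the calculation gives a reaction energy of -24.7 kcal/mol at B3LYP-D3(BJ)/def2-SVP and of -23.7 kcal/mol at B3LYP-D3(BJ)/def2-TZVP; the shift is +1.0 kcal/mol. For this class (127 counted steps), shifts run from +0.5 kcal/mol to +1.8 kcal/mol in eight cases of ten, with a median of +1.1 kcal/mol; among those counted, this step lies inside that span. With a further step of this class in hand, add 1.1 kcal/mol to its reaction energy at B3LYP-D3(BJ)/def2-SVP to estimate the one at B3LYP-D3(BJ)/def2-TZVP, usually to within 0.7 kcal/mol (how far that span reaches from its median); such a margin covers the move from one level to the other and says nothing of the error left at the second. Worked on this step, -24.7 kcal/mol plus 1.1 kcal/mol makes -23.6 kcal/mol; the calculation at B3LYP-D3(BJ)/def2-TZVP has -23.7 kcal/mol; the two values lie 0.1 kcal/mol apart, inside the margin.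

How often such an estimate holds was counted on some computed cases of the class; for further cases it may hold less often.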